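Trust nothing that the drawing cannot show. Start at the reactant end of the path, with `O=C(c1cnc[c:4]([N:5]=[N+:7]=[N-:8])[n:9]1)C(F)(F)F`. The ring has six members, two of them nitrogen atoms. One of these is N9. C4 stands next to N9 and carries the azide chain N5, N7, N8. The trifluoroacetyl group sits on the other ring carbon next to N9. As drawn, N7 bears a formal positive charge and N8 a formal negative one, and N8 has no bond to N9.

The other end of the step is `O=C(c1cnc[c:4]2[n:5][n:7][n:8][n:9]12)C(F)(F)F`. This molecule has a five-membered ring fused to the six-membered one. The atoms of the new ring are C4, N5, N7, N8 and N9, and N9-N8 is the bond that forms. The step drawn here, read from left to right, is an azide-tetrazole ring closure.

The drawings name the atoms to watch. Heights and distances have to come from the calculation. The setting, unless another is named: electronic energy, B3LYP-D3(BJ)/def2-SVP, the gas phase, with a barrier measured from the minimum at the reactant end of the path. Bond orders are Wiberg bond orders in the IAO basis. Along the path the bonds change in one stage.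

Start with the pair N8 and N9. How far apart do they stand at the opening of the stretch in which the bonds change, and at what energy? 2% of the way along the stretch of the path in which the bonds change, the electronic energy at B3LYP-D3(BJ)/def2-SVP in the gas phase lies 15.4 kcal/mol above the minimum at the reactant end of the path; N9-N8 measures 2.41 Å (bond order 0.10).

The pair N8 and N9 stays the thing to watch. Where does the transition state lie? The transition state is reached at 56% of the stretch of the path in which the bonds change. And how do N8 and N9 stand at that very place, in energy and in distance? 56% of the way along the stretch of the path in which the bonds change, the electronic energy at B3LYP-D3(BJ)/def2-SVP in the gas phase lies 24.4 kcal/mol above the minimum at the reactant end of the path; N9-N8 measures 1.87 Å (bond order 0.55). The path goes on beyond the point at 56% of that stretch: the energy there is still 15.1 kcal/mol above the minimum at the product end of the path. The calculation gives a reaction energy of 9.3 kcal/mol in electronic energy between the minima at the two ends of the path at B3LYP-D3(BJ)/def2-SVP in the gas phase.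

How high is the barrier itself, on the geometry's own level and then again with a second functional on the same geometry? The path has a 24.4 kcal/mol barrier in electronic energy above the minimum at the reactant end of the path at B3LYP-D3(BJ)/def2-SVP in the gas phase. Right beside it stands a 23.3 kcal/mol barrier in electronic energy above the minimum at the reactant end of the path at ωB97M-V/def2-TZVP//B3LYP-D3(BJ)/def2-SVP in the gas phase.

And the one new bond, N9-N8: at which place on the stretch has it come through the middle of its change? N9-N8 has made half of its change by 62% of the stretch of the path in which the bonds change. One last check on the saddle point: how far has the bond change come at the transition state? Judged by how far the bond change has come at the transition state, 44% (under 40% early, over 60% late), the transition state is central; the per cent of the stretch says where it lies on the way, which is another measure.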